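`[CH2:9]=[CH2:4].CC(C)[C:6](C)([C:8]#N)[OH:1]`

Two bonds have to be made, C9-H1 and C4-C8, and two have to be broken, O1-H1 and C6-C8, in this reaction: `[CH2:9]=[CH2:4].CC(C)[C:6](C)([C:8]#N)[OH:1]>>N#[C:8][CH2:4][CH3:9].CC(C)[C:6](C)=[O:1]`. Its class: steps of two public data sets, computed anew, in which bonds between the same elements form, break and change their order in the same pattern.

One molecule is ethene, `[CH2:9]=[CH2:4]`: two methylene carbons, C4 and C9, joined by a double bond, with hydrogen as the only substituent on either end. The other, `CC(C)[C:6](C)([OH:1])[C:8]#N`, is the cyanohydrin of methyl isopropyl ketone. Its carbon C6 carries four groups: a methyl group, an isopropyl group, the hydroxyl oxygen O1 and the cyano carbon C8. C6 bears no hydrogen. O1 bears one hydrogen, H1, and C8 is joined to C6 by a single bond and to nitrogen by a triple bond. That triple bond is drawn the same on both sides of the reaction.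

In this one step, the hydroxyl hydrogen H1 parts from O1 and is taken up by C9, while the cyano carbon C8 parts from C6 and is taken up by C4. C4-C9 drops to a single bond, and C6-O1 rises to a double bond. At the saddle point the reacting atoms form a ring of six atoms: O1, H1, C9, C4, C8 and C6.

Two molecules come out. One is propanenitrile, `[CH3:9][CH2:4][C:8]#N`, in which C4 now bears the cyano group and C9 has become a methyl end through the former H1. The other is methyl isopropyl ketone, `C[C:6](=[O:1])C(C)C`, with a new carbonyl group at C6.

On geometries from B3LYP-D3(BJ)/def2-SVP throughout: electronic energies in the gas phase, with barriers from the separated molecules. From B3LYP/def2-SVP to B3LYP-D3(BJ)/def2-SVP this step's barrier goes from 49.9 kcal/mol to 44.3 kcal/mol: by -5.6 kcal/mol. Over 68 steps of the class, computed alike, that change has a median of -6.6 kcal/mol; its middle eight tenths run from -8.1 kcal/mol to -5.6 kcal/mol: this step lies at the upper edge of that span. What to allow for on a next step of this class computed alike: 1.5 kcal/mol around the barrier at B3LYP/def2-SVP with the class's median added, as in eight of ten or more of these steps. On this step itself 49.9 kcal/mol with the median added gives 43.3 kcal/mol, 1.0 kcal/mol from the 44.3 kcal/mol at B3LYP-D3(BJ)/def2-SVP: within that allowance; taken as it is, the barrier at B3LYP/def2-SVP misses that at B3LYP-D3(BJ)/def2-SVP by 5.6 kcal/mol; this step is itself among the 68 steps counted. B3LYP-D3(BJ)/def2-SVP puts this step's barrier too low: on the same geometries ωB97M-V/def2-TZVP gives 57.6 kcal/mol.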